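Look at the drawing first: `C[S@@:5](=[O:1])[S:4][CH2:8]c1cccc(Cl)c1>>C[S:5][OH:1].Clc1cccc([CH:8]=[S:4])c1`. S5 carries a methyl group and a double bond to the oxygen O1, and its other neighbour is the sulfur S4. S4 is attached to the benzylic carbon C8, which holds the hydrogen H8 and a ring with a chlorine in the meta position. Comparing the two sides, H8-O1 forms, H8-C8 breaks and S4-S5 breaks. In the same step, C8-S4 rises to a double bond and S5-O1 drops to a single bond. The step drawn here, read from left to right, is a syn elimination of a thiosulfinate over five centres, giving a thiocarbonyl compound and a sulfenic acid. O1, S5, S4, C8 and H8 make up the ring of five atoms at the transition state.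

From these structures one would expect S4-S5 to be a weak bond to break. The forecaster reasoned that a hydrogen on the benzylic carbon should leave easily, because any charge or radical character on C8 would spread into the ring. Both features should ease the climb. The forecaster judged that the new carbon-sulfur pi bond would be weak, and it expected the sulfenic acid to be a weak sink. So the electronic reaction energy should be uphill.

To put figures on this, the level is ωB97M-V/def2-TZVP//B3LYP-D3(BJ)/def2-SVP in the gas phase and the energies are given in electronic energy, unless something else is named; a barrier is counted from the reactant at its lowest located minimum. The calculation arrives at a barrier in electronic energy above the reactant at its lowest located minimum at ωB97M-V/def2-TZVP//B3LYP-D3(BJ)/def2-SVP in the gas phase that comes to 25.2 kcal/mol. The blind forecast of 27.0 kcal/mol for the barrier in electronic energy above the reactant at its lowest located minimum at ωB97M-V/def2-TZVP//B3LYP-D3(BJ)/def2-SVP in the gas phase came out 1.8 kcal/mol too high, which counts as a hit.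

Any barrier depends on where the count begins. The path has a starting point of its own, and from it the step shows a barrier in electronic energy above the minimum at the reactant end of the path at ωB97M-V/def2-TZVP//B3LYP-D3(BJ)/def2-SVP in the gas phase that comes to 25.3 kcal/mol.

Now hold the structures still and change the method. Keeping the structures of the saddle point and of the minima on both sides as B3LYP-D3(BJ)/def2-SVP gave them, the barrier in electronic energy above the reactant at its lowest located minimum in the gas phase is 14.8 kcal/mol at B3LYP-D3(BJ)/def2-SVP, 19.3 kcal/mol at B3LYP-D3(BJ)/6-31G(d), 23.2 kcal/mol at M06-2X/def2-TZVP, 14.6 kcal/mol at PBE0-D3(BJ)/def2-SVP and 25.2 kcal/mol at ωB97M-V/def2-TZVP. The method that supplied the structures serves as the reference for the shifts, taken one by one. Set against B3LYP-D3(BJ)/def2-SVP, B3LYP-D3(BJ)/6-31G(d)//B3LYP-D3(BJ)/def2-SVP raises the barrier, counted from the reactant at its lowest located minimum, by 4.5 kcal/mol, both in electronic energy in the gas phase. Next, set against B3LYP-D3(BJ)/def2-SVP, M06-2X/def2-TZVP//B3LYP-D3(BJ)/def2-SVP raises the barrier, counted from the reactant at its lowest located minimum, by 8.4 kcal/mol, both in electronic energy in the gas phase. Finally, set against B3LYP-D3(BJ)/def2-SVP, PBE0-D3(BJ)/def2-SVP//B3LYP-D3(BJ)/def2-SVP moves the barrier, counted from the reactant at its lowest located minimum, by 0.2 kcal/mol, which counts as about the same, both in electronic energy in the gas phase.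

That leaves the question of where the step leads. The step shows a reaction energy of 15.9 kcal/mol in electronic energy between the minima at the two ends of the path at ωB97M-V/def2-TZVP//B3LYP-D3(BJ)/def2-SVP in the gas phase. The path gives a reaction energy of 4.7 kcal/mol in electronic energy between the minima at the two ends of the path at B3LYP-D3(BJ)/def2-SVP in the gas phase. The products reach a reaction energy of 19.4 kcal/mol in electronic energy between the separate, relaxed molecules of the two sides at ωB97M-V/def2-TZVP//B3LYP-D3(BJ)/def2-SVP in the gas phase. The blind forecast of 12.0 kcal/mol for the reaction energy in electronic energy between the separate, relaxed molecules of the two sides at ωB97M-V/def2-TZVP//B3LYP-D3(BJ)/def2-SVP in the gas phase came out 7.4 kcal/mol too low.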